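`C[N+:7](=[CH2:9])[C-:6](C#N)[CH:1]=[O:5]`

Notes to self: one saddle point, three levels.

Start with the drawing. N7 carries a methyl group and a methylene end, C9, and it bears the formal positive charge. Next to it sits C6, which bears the formal negative charge and holds a cyano group and a formyl group, whose carbon is C1 and whose oxygen is O5. The step as drawn: `C[N+:7](=[CH2:9])[C-:6](C#N)[CH:1]=[O:5]>>C[N:7]1[CH2:9][O:5][CH:1]=[C:6]1C#N`.

The step drawn here, read from left to right, is a ring closure of an acyl azomethine ylide to a 4-oxazoline.

Now read across the arrow. C9-O5 forms, and that is the one new sigma link between the two ends of the molecule. N7-C9 drops to a single bond. C1-O5 drops to a single bond as well. C6-C1 rises to a double bond. The product has a five-membered ring made of N7, C9, O5, C1 and C6, with the cyano group still on C6 and the methyl group still on N7, and it carries no formal charges.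

The saddle point and the minima on both sides were optimised at B3LYP-D3(BJ)/def2-SVP. Every other level here is a single point on those structures. How high is the barrier to this closure, and how far does that number differ from level to level? What does each level give for the energy of the step as a whole?

The level is B3LYP-D3(BJ)/def2-SVP in the gas phase and the energies are given in electronic energy, unless something else is named; a barrier is counted from the reactant at its lowest located minimum.

Start with the barrier at the geometry's own level: the calculation arrives at a barrier in electronic energy above the reactant at its lowest located minimum at B3LYP-D3(BJ)/def2-SVP in the gas phase that comes to 11.1 kcal/mol. The first single point gives a barrier in electronic energy above the reactant at its lowest located minimum at M06-2X/def2-TZVP//B3LYP-D3(BJ)/def2-SVP in the gas phase that comes to 11.3 kcal/mol. The second single point gives a barrier in electronic energy above the reactant at its lowest located minimum at ωB97X-D/def2-TZVP//B3LYP-D3(BJ)/def2-SVP in the gas phase that comes to 9.9 kcal/mol.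

Now the two ends of the step. The geometry's own level has a reaction energy of -0.3 kcal/mol in electronic energy between the separate, relaxed molecules of the two sides at B3LYP-D3(BJ)/def2-SVP in the gas phase. Next comes a reaction energy of -6.0 kcal/mol in electronic energy between the separate, relaxed molecules of the two sides at M06-2X/def2-TZVP//B3LYP-D3(BJ)/def2-SVP in the gas phase. Then there is a reaction energy of -5.4 kcal/mol in electronic energy between the separate, relaxed molecules of the two sides at ωB97X-D/def2-TZVP//B3LYP-D3(BJ)/def2-SVP in the gas phase.

Last job for these notes: set each single-point barrier against the barrier at the geometry's own level, in the same order as above.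

Going from B3LYP-D3(BJ)/def2-SVP to M06-2X/def2-TZVP//B3LYP-D3(BJ)/def2-SVP, in electronic energy in the gas phase, moves the barrier, counted from the reactant at its lowest located minimum, by 0.2 kcal/mol, which counts as about the same.

Going from B3LYP-D3(BJ)/def2-SVP to ωB97X-D/def2-TZVP//B3LYP-D3(BJ)/def2-SVP, in electronic energy in the gas phase, lowers the barrier, counted from the reactant at its lowest located minimum, by 1.3 kcal/mol.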